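`C/[CH:9]=[C:5](\C)[C:2](O)(O)[NH2:8]`

The bond to be made is C9-N8 and the bond to be broken is C2-N8, in the reaction `C/[CH:9]=[C:5](\C)[C:2](O)(O)[NH2:8]>>C[CH:9]([C:5](C)=[C:2](O)O)[NH2:8]`. The class of this step gathers steps that start from one molecule, drawn from two public data sets and recomputed at one level, in each of which, as here, a carbon-nitrogen bond forms, a carbon-nitrogen bond breaks, a carbon-carbon single bond becomes a double bond and a carbon-carbon double bond becomes a single bond. The class takes in which changing bonds share an atom and leaves out all else in a structure; in size the members go up to 9 non-hydrogen atoms.

The reactant is a single open-chain molecule. C2 is a saturated carbon that carries two hydroxyl groups and the amino group with N8, and its fourth bond goes to C5. C5 carries a methyl group and is double-bonded to C9, and C9 carries a methyl group and one hydrogen. C2, C5 and C9 are joined in a row, with N8 on the end atom C2 and the carbon-carbon double bond at the far end of the row. In this step the amino nitrogen changes its carbon partner: C9-N8 forms and C2-N8 breaks. C9-C5 drops to a single bond and C2-C5 rises to a double bond. At the saddle point the reacting atoms N8, C2, C5 and C9 form a ring of four atoms. The product is an open-chain amine: C2 now bears its two hydroxyl groups beside the double bond to C5, and C9, now saturated, bears the amino group, a methyl group and one hydrogen.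

Measured from the minimum at the reactant end of the path, the two barriers share one level, B3LYP-D3(BJ)/def2-SVP in the gas phase, which also gave geometries and harmonic frequencies; in this class one molecule passes through the saddle point. Zero-point energy is what a molecule's vibrations keep at absolute zero; a barrier takes in its change from starting point to saddle point. -2.9 kcal/mol: that is the correction of this step, whose barrier is 72.4 kcal/mol in electronic energy and 69.5 kcal/mol with zero-point energy. Four in five of 165 counted steps of the class show a correction from -2.9 kcal/mol to -1.1 kcal/mol, median -1.8 kcal/mol; this step's correction lies at the lower end of that range. A margin of 1.1 kcal/mol around the electronic barrier less 1.8 kcal/mol took in at least four in five of these steps: keep it for a further step. Here: 70.6 kcal/mol with the median correction, 69.5 kcal/mol by the calculation: 1.1 kcal/mol apart, inside the margin.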